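Could you walk me through what happens to the atoms when these two molecules join?

Gladly. We start at the reactant end of the path, with the two molecules as drawn and the whole change written out in one line: `O=c1o[cH:2][cH:1][cH:4][cH:6]1.C[C:7](C)=[CH:9]Cl>>C[C:7]1(C)[C@H:6]2C(=O)O[C@H:2]([CH:1]=[CH:4]2)[C@@H:9]1Cl`. As drawn, from left to right, this step is a Diels-Alder reaction of a 2-pyrone with an alkene.

Take the ring partner, `O=c1o[cH:2][cH:1][cH:4][cH:6]1`, and walk around it. The ring has six atoms: the carbonyl carbon, the ring oxygen, then C2, C1, C4 and C6, and C6 is bonded to the carbonyl carbon again. So C2 carries the ring oxygen and C6 carries the carbonyl carbon, and each of the four labelled ring carbons bears one hydrogen.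

The other partner is the alkene `C[C:7](C)=[CH:9]Cl`. C7 carries two methyl groups, C9 carries one hydrogen and a chlorine, and the two atoms are joined by the double bond C7-C9.

Now look at the right-hand side, `C[C:7]1(C)[C@H:6]2C(=O)O[C@H:2]([CH:1]=[CH:4]2)[C@@H:9]1Cl`. Two bonds form: C6-C7 and C2-C9. C7-C9 drops to a single bond. C4-C1 is the carbon-carbon double bond of the product, and C6-C4 and C1-C2 are single bonds there. Three two-atom bridges now join C2 and C6: C1 and C4, C7 and C9, and the carbonyl carbon with the ring oxygen. The chlorine stays on C9 and the two methyl groups stay on C7.

That much can be read from the drawings. From here on we need the calculation. What follows is electronic energy at B3LYP-D3(BJ)/def2-SVP in the gas phase wherever nothing else is named, with each barrier counted from the complex of the two partners. Bond orders are Wiberg bond orders in the IAO basis.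

Follow the atoms C6, C7, C2 and C9 along the path. In the calculation, at 23% of the stretch of the path in which the bonds change the electronic energy at B3LYP-D3(BJ)/def2-SVP in the gas phase is 23.8 kcal/mol above the complex of the two partners, with C6-C7 at 2.56 Å (bond order 0.12), C2-C9 at 2.31 Å (0.18).

Where does the transition state lie? The transition state comes at 43% of the stretch of the path in which the bonds change.

How high does it stand? The computed climb comes out as a barrier of 28.7 kcal/mol in electronic energy above the complex of the two partners at B3LYP-D3(BJ)/def2-SVP in the gas phase. Right beside it stands a barrier of 30.6 kcal/mol in electronic energy above the complex of the two partners at ωB97M-V/def2-TZVP//B3LYP-D3(BJ)/def2-SVP in the gas phase.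

How far have the bond changes come at that saddle point? Judged by how far the bond changes have come, the transition state is early. Along the path the bonds change in one stage.

Look again at C6-C7 and C2-C9. At 96% of the stretch of the path in which the bonds change the electronic energy at B3LYP-D3(BJ)/def2-SVP in the gas phase is 3.0 kcal/mol below the complex of the two partners, with C6-C7 at 1.81 Å (bond order 0.82), C2-C9 at 1.57 Å (0.95).

The point at 96% of that stretch is not the path's end: its energy stands 9.2 kcal/mol above the minimum at the product end of the path. The step has a reaction energy of -12.2 kcal/mol in electronic energy between the minima at the two ends of the path at B3LYP-D3(BJ)/def2-SVP in the gas phase. This step's reaction energy is better taken from ωB97M-V/def2-TZVP, which on the same geometries gives -20.4 kcal/mol.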